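Exam question: which bonds have to be made and broken in `O=[S@@:2](c1ccc(OC(F)(F)F)cc1)[O:4][CH2:3][CH:9]=[CH2:5]>>O=[S@:2](c1ccc(OC(F)(F)F)cc1)([CH2:5][CH:9]=[CH2:3])=[O:4]`, between which labelled atoms, and what is the computed barrier of this step?

The step drawn here, read from left to right, is a [2,3] rearrangement of an allyl sulfinate to an allyl sulfone.

C5-S2 has to be made and C3-O4 has to be broken. In the sulfinate on the left, S2 is bonded to three groups: a doubly bonded oxygen that carries no label, a benzene ring, and O4 through a single bond. The benzene ring bears a trifluoromethoxy group at the position opposite S2. The sulfur is drawn with a defined configuration. O4 links S2 to the allyl chain, whose three carbons run C3, C9, C5. C3 is a methylene carbon bonded to O4, C9 carries one hydrogen, and C5 is the methylene end, joined to C9 by a double bond. In the drawing, three atoms lie between C5 and S2 along the chain. On the right, S2 is bonded to four groups: two doubly bonded oxygens, the benzene ring, and C5. O4-S2 rises to a double bond. C5-C9 drops to a single bond, and C9-C3 rises to a double bond. C3 is now the methylene end of the chain, bonded to no heteroatom, and C5 is a methylene carbon between S2 and C9. At the saddle point the reacting atoms form a ring of five atoms: S2, O4, C3, C9 and C5.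

No structure was relaxed in a solvent model: each such model acts on the gas-phase geometries as they are; the level is B3LYP-D3(BJ)/def2-SVP throughout, and the kind of energy is electronic; the zero of every barrier is the reactant at its lowest located minimum.

The barrier of this step is 31.9 kcal/mol in a conductor-like polarizable continuum model of acetonitrile, 32.2 kcal/mol in the SMD (solvation model based on density) continuum model of acetonitrile; the shift with the change of model is +0.3 kcal/mol.

Across the 96 steps counted in this class, the same change of model shifts the barrier by +0.5 kcal/mol in the median, and by +0.3 kcal/mol to +0.9 kcal/mol in eight of ten; this step belongs to those counted and lies at the lower edge of that span.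

For a further step that belongs to this class, add 0.5 kcal/mol to its barrier in the conductor-like model of acetonitrile to estimate the one in the SMD model of acetonitrile; the margin that goes with the estimate is 0.4 kcal/mol, the span's greatest distance from the median; such a margin leaves each model's own error aside; the margin of this class is larger than half of its median shift (0.4 kcal/mol against 0.5 kcal/mol): in eight of ten counted steps the barrier shifts the same way, by +0.3 kcal/mol at one end and +0.9 kcal/mol at the other.

Worked through for this step, 31.9 kcal/mol plus 0.5 kcal/mol equals 32.4 kcal/mol; the calculation in the SMD model of acetonitrile gives 32.2 kcal/mol; the gap, 0.2 kcal/mol, lies inside the margin; the barrier in the conductor-like model of acetonitrile, left as it is, lies 0.3 kcal/mol from the value computed in the SMD model of acetonitrile.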